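How far along its path does the saddle point of this step lie, and where does that stand among steps of its kind?

Let us begin at the reactant end of the path, before any bond has started to change, and take the structures slowly. The reaction as drawn is `CC(=O)O[C:4]([CH2:1][CH2:9][CH:2]=[CH2:3])=[CH2:8]>>CC(=O)O[C:4](=[CH2:1])[CH2:8][CH2:3][CH:2]=[CH2:9]`. The step drawn here, read from left to right, is a Cope rearrangement.

Look at the left side. The reactant, `C=CCCC(=C)OC(C)=O`, is an open chain of six carbons, and if you walk along it you meet C8, C4, C1, C9, C2 and C3 in that order. C4-C8 is a double bond at one end of the chain, C3-C2 is a double bond at the other end, and C1 and C9 are two methylene groups that link them, joined by the single bond C9-C1. C8 and C3 are methylene ends, and C2 carries one hydrogen.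

Now the substituent, which is what this step bears beyond the bare chain. C4 has no hydrogen: it carries an acetoxy group, bonded through its ester oxygen, and the carbonyl carbon of that group bears a methyl group. C4 is bonded to C8 and C1 as well as to that oxygen. The other five reacting atoms carry hydrogens and no other group.

Next, the bonds. C3-C8 forms, a new bond between the two methylene ends. C9-C1 breaks. Those are the one bond made and the one bond lost. The remaining four change order: C2-C9 rises to a double bond and C1-C4 rises to a double bond, while C3-C2 drops to a single bond and C4-C8 drops to a single bond. At the saddle point the reacting atoms form a ring of six atoms, in a chair shape, and all six bonds named here lie in that ring.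

On the right side, `C=CCCC(=C)OC(C)=O`, the chain runs C1, C4, C8, C3, C2, C9. C1 and C9 are now the methylene ends, C8 and C3 are the linking methylene groups, and the acetoxy group still stands on C4. Take away the labels and the two sides are one and the same compound.

Energies are electronic, at B3LYP-D3(BJ)/def2-SVP in the gas phase, counted from the minimum at the reactant end of the path; how far a bond has come means the share made of its change in Wiberg bond order between the path's two ends. The barrier comes to 32.9 kcal/mol, the reaction energy to +0.2 kcal/mol. The saddle point has C3-C8 at 2.01 Å (bond order 0.52) and C9-C1 at 2.01 Å (bond order 0.52). There the two forming and breaking bonds have come 50% of their way on the mean; in its class, 509 steps computed alike, the median is 49% and eight of ten lie between 47% and 53%: this step lies inside that span. Up to a reaction energy of -2.0 kcal/mol, their median, these steps make up the half with the lower reaction energies, with saddle points at a median of 48%; the other half at 50%: in this class the bonds have come less far at the saddle points of the steps with the lower reaction energies; this step is of the half with the higher reaction energies. Three classes, computed alike and ordered by their median reaction energies, each with that median and, behind it, the median of how far the bonds have come at its saddle points: a 1,3-dipolar cycloaddition of a nitrile ylide to an alkyne, 46 steps: -91.5 kcal/mol, 16%; a Claisen-type [3,3]-sigmatropic rearrangement of an allyl vinyl or allyl aryl ether, sulfide or amine, 2,117 steps: -16.3 kcal/mol, 44%; this step's class, 509 steps: -2.0 kcal/mol, 49%. A next step of this step's class has 4 points to allow for around the class's median: eight of ten or more of its steps keep within that; less far the lower that next step's reaction energy.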